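In the step `COC(=O)[C:5]1=[C:4](OC(C)=O)[CH2:7][O:9][C:3](=O)[CH2:1]1>>COC(=O)[C:5]([C:4](OC(C)=O)=[CH2:7])=[CH2:1].O=[C:3]=[O:9]`, a methyl ester group sits on C5 and an acetoxy group on C4, the two carbons joined by the ring's double bond, and each of these carbons has a methylene carbon beside it, C1 on C5 and C7 on C4.

The step drawn here, read from left to right, is a retro-hetero-Diels-Alder loss of carbon dioxide from a 3,6-dihydro-2-pyranone to a diene.

The reactant is a six-membered ring of C1, C3, O9, C7, C4 and C5, and O9 is its one ring oxygen. C3 is a carbonyl carbon: it carries an exocyclic oxygen and is bonded to O9 and to the methylene carbon C1. C7 is bonded to O9 and to C4. Two bonds break: C1-C3, between a methylene carbon and the carbonyl carbon, and C7-O9, between the other methylene carbon and the ring oxygen. C3 and O9, with the exocyclic oxygen on C3, leave as carbon dioxide, `O=[C:3]=[O:9]`, and O9-C3 rises to a double bond. The four remaining ring carbons make up the diene `[CH2:7]=[C:4](OC(C)=O)[C:5](=[CH2:1])C(=O)OC`. In it, C1-C5 rises to a double bond, C4-C7 rises to a double bond, and C5-C4 drops to a single bond. C1 and C7 stand at the two ends of the diene, C5 and C4 at its two inner positions.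

Nothing was optimised in a solvent model: the gas-phase geometries are kept, and the energy in such a model is computed on them as they are; as its zero a barrier has the reactant at its lowest located minimum; one level serves throughout, B3LYP-D3(BJ)/def2-SVP, and the energies are electronic. This step's barrier is 45.5 kcal/mol in the gas phase and 42.9 kcal/mol in a conductor-like polarizable continuum model of acetonitrile, and the shift is -2.6 kcal/mol. In the class as counted, 493 steps, the shifts centre on a median of -2.4 kcal/mol, with eight of ten inside -4.2 kcal/mol to -0.8 kcal/mol; this step is one of the counted; it lies within that span. As for a further step of this class, the class's rule gives that step's barrier in the conductor-like model of acetonitrile as the one in the gas phase less 2.4 kcal/mol; the margin on that is 1.8 kcal/mol (so far does the span reach from its median); the margin speaks of the shift alone and leaves open whether the continuum model is right; at 1.8 kcal/mol the margin is over half of the median's 2.4 kcal/mol: the rule says which way the barrier shifts rather than how far. With this step's own numbers the rule reads 45.5 kcal/mol less 2.4 kcal/mol, or 43.1 kcal/mol; the barrier computed in the conductor-like model of acetonitrile is 42.9 kcal/mol, so that 0.2 kcal/mol lies between the two, inside the margin; with nothing taken off the gap would be 2.6 kcal/mol.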